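Which groups sit on or next to the reacting atoms in `[CH:9]#[N+:6][NH-:7].CN(Cc1ccccc1)[C:1]#[N:2]>>CN(Cc1ccccc1)[c:1]1[nH:7][n:6][cH:9][n:2]1`?

As drawn, from left to right, this step is a 1,3-dipolar cycloaddition of a nitrile imine to a nitrile.

What does the nitrile imine carry at its three reacting atoms? C9 bears one hydrogen and a triple bond to N6. N6 bears the formal positive charge. N7, joined to N6 by a single bond, bears the formal negative charge and one hydrogen.

What does the nitrile carry? C1 is triply bonded to N2, and N2 has no substituent. On its other side C1 holds an amine nitrogen, and that nitrogen bears a methyl group and a benzyl group.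

What stands on the product side? A single neutral molecule with a ring of five atoms: C1, N7, N6, C9 and N2, in that order. Its amine substituent stands on C1, and N6 and N7 carry no formal charge.

Which bonds are new? Two bonds form: C9-N2 and N7-C1.

Where do the two triple bonds of the reactants stand in the product? C9-N6 and N2-C1 are ring bonds there.

Only the level of the energy changes: the geometries are those of B3LYP-D3(BJ)/def2-SVP; by reaction energy is meant the difference between the separate, relaxed molecules of the two sides; the energies are electronic, in the gas phase.

This step's reaction energy is -87.0 kcal/mol at B3LYP-D3(BJ)/def2-SVP and -78.0 kcal/mol at B3LYP-D3(BJ)/def2-TZVP: a shift of +9.0 kcal/mol.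

For this class (63 counted steps), the median shift is +9.2 kcal/mol, with eight of ten between +8.1 kcal/mol and +10.5 kcal/mol; this step is among those counted and lies inside that span.

Given a further step of the class, the class's rule gives its reaction energy at B3LYP-D3(BJ)/def2-TZVP as the one at B3LYP-D3(BJ)/def2-SVP plus 9.2 kcal/mol; the margin is 1.3 kcal/mol, as far as that span reaches from the median; the margin tells how well the one level can stand in for the other in this class, not how accurate either is.

On this step: -87.0 kcal/mol plus 9.2 kcal/mol gives -77.8 kcal/mol; the calculation at B3LYP-D3(BJ)/def2-TZVP has -78.0 kcal/mol; the difference, 0.2 kcal/mol, is inside the margin.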